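The drawn structures come first: `c12cc(ccc1nc(n2C[CH:9]=[CH2:4])C)Nc1nc(N2CCCCC2)nc2c1cccc2.C1CC([C:1]#[N+:6][O-:8])CCC1>>C1N(c2nc(Nc3ccc4nc(n(c4c3)C[C@H:9]3[CH2:4][C:1](=[N:6][O:8]3)C3CCCCC3)C)c3c(cccc3)n2)CCCC1`. On the left, the substrate carries a terminal alkene. C4 is its methylene end, and C9 is the inner alkene carbon. A methylene group joins C9 to a ring nitrogen of the fused ring system, and the rest of that large molecule stays unchanged in the drawing. The cyclohexyl nitrile oxide brings a short chain of three atoms: C1 bears the cyclohexyl group and is triple-bonded to N6, which bears a positive charge, and O8 bears a negative one. On the right, C4-C1 is a new bond, and so is C9-O8. In the product C1 and N6 share a double bond, and C4 and C9 share a single one. The product carries a new five-membered ring.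

As drawn, the step is a cycloaddition of a nitrile oxide to a terminal alkene.

The forecaster had the drawings, the changing bonds, the method and what was asked, and no number. The forecaster judged the alkene to be unactivated. The forecaster reasoned that the main cost would be bending the linear nitrile oxide and pyramidalising the alkene carbons. The forecaster thought that the large aromatic substrate could make dispersion contact with the cyclohexyl ring at the saddle point. That contact was expected to bring the barrier below that of a simple alkyl pair. The forecaster pictured a transition state with long forming bonds. The forecaster expected C4-C1 to be the shorter one because the terminal carbon should be accessible and the nitrile oxide carbon should carry the largest orbital coefficient. The forecaster expected C9-O8 to be the longer one at the more substituted carbon.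

Behind both geometries and energies stands OrbMol v2, a neural network potential. The potential was built to copy ωB97M-V with def2-TZVPD. A small network taught on similar steps at the potential's target DFT level corrected both geometries and energies. Turning to energy, values are gas-phase electronic energy, measured from the isolated molecules.

How high is the step? The saddle point comes with a barrier of 6.4 kcal/mol. The blind forecast of 11.0 kcal/mol for the barrier came out 4.6 kcal/mol too high. Setting the two sides of the equation against each other gives a reaction energy of -56.3 kcal/mol, between the separated, relaxed molecules of the two sides. The barrier is that of a single starting conformer.

Now for the bonds themselves. Here the charges and the Wiberg bond orders come from GFN2-xTB. The new connections show a C4-C1 bond order of 0.27 in the transition state and a C9-O8 bond order of 0.20. Among the bonds present in the reactants, the same structure has a C4-C9 bond order of 1.69, a C1-N6 bond order of 2.11 and an N6-O8 bond order of 1.35.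

What about the distances? The carbon-carbon connection comes out with a C4-C1 length of 1.51 Å at the product end, and the saddle point has a C4-C1 separation of 2.16 Å at the saddle. The forecast of 2.25 Å for C4-C1 proved 0.09 Å too long. On the oxygen side, the calculation finds C9-O8 of length 1.44 Å at the path's end, and the saddle point has C9-O8 at 2.27 Å at the saddle point. The guess of 2.38 Å for C9-O8 proved 0.11 Å too long.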